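`CC[C:9]#[N+:6][O-:1].C[C:2]#[CH:4]`

Let us start with the ring of five atoms we have circled on the board, C9, N6, O1, C2 and C4, and write the step as drawn beneath it: `CC[C:9]#[N+:6][O-:1].C[C:2]#[CH:4]>>CC[c:9]1[n:6][o:1][c:2](C)[cH:4]1`. As drawn, from left to right, this step is a 1,3-dipolar cycloaddition of a nitrile oxide to an alkyne.

On the left of the arrow stands `CC[C:9]#[N+:6][O-:1]`. C9 carries the ethyl group and a triple bond to N6; N6 bears the formal positive charge, and O1, bound to N6, bears the formal negative charge. Beside it stands `C[C:2]#[CH:4]`, where C2 carries the methyl group, C4 carries the one hydrogen, and a triple bond joins the two carbons. On the right of the arrow we have `CC[c:9]1[n:6][o:1][c:2](C)[cH:4]1`, with all five atoms in one ring: three of them come from the left partner and two from the right one. The ethyl group remains on C9 and the methyl group remains on C2, while N6 stands between C9 and O1 in the ring.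

Two bonds form. C9-C4 joins the carbon bearing the ethyl group to the carbon bearing the hydrogen, and O1-C2 joins the oxygen to the carbon bearing the methyl group. The new bonds reach from the two ends of the chain C9, N6, O1 to the two carbons of the right partner.

What lies open is the course between these two drawings, and we need our terms for it. Unless the sentence names something else, read every energy as electronic energy at B3LYP-D3(BJ)/def2-SVP in the gas phase and every barrier as measured from the complex of the two partners. Charges are IAO charges and bond orders are Wiberg bond orders in the IAO basis. The path runs in one stage.

We walk from left to right, and our first question comes up at once: where does the transition state lie? 21% of the stretch of the path in which the bonds change lies before the transition state. Let us put our fingers on C9-C4 and O1-C2: once 21% of the stretch of the path in which the bonds change lies behind, the electronic energy at B3LYP-D3(BJ)/def2-SVP in the gas phase has come to 16.7 kcal/mol above the complex of the two partners; C9-C4 measures 2.20 Å (bond order 0.27), O1-C2 measures 2.43 Å (0.17). The calculation puts the climb at a 16.7 kcal/mol barrier above the complex of the two partners, in electronic energy at B3LYP-D3(BJ)/def2-SVP in the gas phase. Beside it stands a 19.3 kcal/mol barrier above the complex of the two partners, in electronic energy at ωB97M-V/def2-TZVP//B3LYP-D3(BJ)/def2-SVP in the gas phase.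

How far along is the transition state by bond order? The two forming bonds have made 18% of their change in bond order at the transition state, on average: by that measure (under 40% early, over 60% late) it is early; where it lies on the way, in per cent of the stretch, is another measure.

Now the two new bonds themselves: do C9-C4 and O1-C2 change together, or one after the other? Along the path C9-C4 changes before O1-C2. Along the same stretch, C9-C4 reaches half of its change at 41% of the stretch of the path in which the bonds change, and O1-C2 reaches half of its change at 57% of that stretch.

We stay with C9-C4 and O1-C2 as the path goes on: once 99% of the stretch of the path in which the bonds change lies behind, the electronic energy at B3LYP-D3(BJ)/def2-SVP in the gas phase has come to 69.1 kcal/mol below the complex of the two partners; C9-C4 measures 1.46 Å (bond order 1.19), O1-C2 measures 1.46 Å (1.05). At 99% of that stretch the path is not yet at its end: the energy there lies 6.5 kcal/mol above the minimum at the product end of the path. The calculation gives a reaction energy that comes to -75.6 kcal/mol between the minima at the two ends of the path, in electronic energy at B3LYP-D3(BJ)/def2-SVP in the gas phase.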